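Before any energy, what does the drawing itself settle? Take the reaction as drawn, `[BH3-:2][NH3+:8].COc1cccc([C:9](C(F)(F)F)=[O:3])c1>>[BH2:2][NH2:8].COc1cccc([C@@H:9](C(F)(F)F)[OH:3])c1`. C9 bears O3, a trifluoromethyl group and a 3-methoxyphenyl ring; in the partner `[BH3-:2][NH3+:8]`, H2 sits on boron B2 and H8 on nitrogen N8. H2-C9 and H8-O3 form, B2-H2 and H8-N8 break, and C9-O3 drops to a single bond. The second member swaps only the ring: `[O:3]=[C:9](c1ccncc1)C(F)(F)F` has a 4-pyridyl ring on C9. The group that varies therefore stands on a reacting atom, one that takes up a new bond. In the 3-methoxyphenyl ring the methoxy group stands meta to the point of attachment; in the 4-pyridyl ring the ring nitrogen stands para to it.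

What could that change do? The forecaster reasoned that any ring draining electron density from C9 would lower the barrier. It expected the para nitrogen of the 4-pyridyl ring to make C9 markedly more electron-poor. It expected the meta methoxy group to reach C9 only weakly, with the ring acting almost like plain phenyl. The forecaster concluded that the 4-pyridyl member should have the lower barrier. The forecaster judged that the trifluoromethyl group would already govern the electrophilicity of C9, and that the ring's added effect would be attenuated.

What follows is electronic energy at ωB97M-V/def2-TZVP on geometries from B3LYP-D3(BJ)/def2-SVP in the gas phase wherever nothing else is named, with each barrier counted from the separated molecules. The blind forecast that the 4-pyridyl member would have the lower barrier holds: the barrier in electronic energy above the separated molecules at ωB97M-V/def2-TZVP//B3LYP-D3(BJ)/def2-SVP in the gas phase for the 3-methoxyphenyl member, 2.9 kcal/mol, is higher than that for the 4-pyridyl member, 0.6 kcal/mol. As to the size of the gap, the blind forecast of 1.5 kcal/mol for the gap by which the 4-pyridyl member would lie below the other, both barriers taken in electronic energy above the separated molecules at ωB97M-V/def2-TZVP//B3LYP-D3(BJ)/def2-SVP in the gas phase, came out 0.8 kcal/mol too small, which counts as a hit. The barrier in electronic energy above the separated molecules at ωB97M-V/def2-TZVP//B3LYP-D3(BJ)/def2-SVP in the gas phase of the 4-pyridyl member lies 2.3 kcal/mol below that of the 3-methoxyphenyl member.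

Barriers alone say nothing on how the bonds stand at the saddle point, so the distances have to be known next. Charges are IAO charges and bond orders are Wiberg bond orders in the IAO basis, at B3LYP-D3(BJ)/def2-SVP. The ring stands on C9. What has to be asked of H2-C9, and then of the other three drawn bonds, is how long each one is. The saddle point of the first member shows 1.43 Å for H8-O3 and 1.42 Å for H2-C9 and 1.12 Å for H8-N8 and 1.36 Å for B2-H2 at the transition state of the 3-methoxyphenyl member. The saddle point of the second shows 1.46 Å for H8-O3 and 1.44 Å for H2-C9 and 1.11 Å for H8-N8 and 1.35 Å for B2-H2 at the transition state of the 4-pyridyl member. Is any of this a real contrast? Set side by side, the two members are about the same in the H2-C9 distance, the H8-N8 distance, the B2-H2 distance, the charge on H8, the charge on N8, the charge on B2, the charge on H2, the charge on C9 and the charge on O3, all at the transition state.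

How evenly do the bonds move within each member? H2-C9 is further along than H8-N8 at the transition state of the 3-methoxyphenyl member, and at the transition state of the 3-methoxyphenyl member, B2-H2 is further along than H8-O3. At the transition state of the 3-methoxyphenyl member, H8-O3 and H8-N8 are about equally far along. The other member gets the identical questions. At the transition state of the 4-pyridyl member, H2-C9 is further along than H8-N8, and B2-H2 is further along than H8-O3 at the transition state of the 4-pyridyl member. H8-O3 and H8-N8 are about equally far along at the transition state of the 4-pyridyl member.

Where on the path do these points lie? The transition state is early in both members. And where does the step end? The reaction energy in electronic energy between the separate, relaxed molecules of the two sides at ωB97M-V/def2-TZVP//B3LYP-D3(BJ)/def2-SVP in the gas phase for the 4-pyridyl member, -28.9 kcal/mol, is lower than that for the 3-methoxyphenyl member, -26.6 kcal/mol.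

Last comes the level of the geometries: what do its own energies give for the two barriers? The barrier in electronic energy above the separated molecules at B3LYP-D3(BJ)/def2-SVP in the gas phase for the 4-pyridyl member, -5.4 kcal/mol, is lower than that for the 3-methoxyphenyl member, -3.0 kcal/mol.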